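Here is today's step on the board, labels and all: `O=[C:5]1[CH2:6][CH:1]=[C:3](c2ccncc2)[CH2:9][O:4]1>>O=[C:5]=[O:4].c1cc([C:3]([CH:1]=[CH2:6])=[CH2:9])ccn1`. What sits on the reacting atoms? Start at C5: it carries a carbonyl oxygen and is bonded to the ring oxygen O4, so you are looking at a cyclic ester. On its other side C5 is joined to the methylene carbon C6. O4 leads to another methylene carbon, C9. Between those two methylene carbons lies the drawn double bond C1-C3. C1 bears one hydrogen, and C3 bears the pyridine ring, attached through the carbon opposite the ring nitrogen. Count round the ring of the reactant and you reach six atoms: C5, C6, C1, C3, C9 and O4.

What has to change to reach the right-hand side? Go through the two sides atom by atom. C5 and O4 leave with the carbonyl oxygen as carbon dioxide, so C6-C5 breaks and C9-O4 breaks. O4-C5 rises to a double bond. And what of the four carbons left behind? C6, C1, C3 and C9 now form an open chain. C6-C1 rises to a double bond, C3-C9 rises to a double bond, and C1-C3 drops to a single bond. You end with a diene that has two methylene ends, C6 and C9. The pyridine ring carries no label, and its bond to C3 stays as drawn. All six changes belong to this one step, with one saddle point between the reactant and the two products.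

How high is that saddle point?

No structure was relaxed in a solvent: each number there rests on single points at the gas-phase geometries and is set against the gas phase; energies are electronic, at B3LYP-D3(BJ)/def2-SVP, the barrier counted from the minimum at the reactant end of the path; 0.5 kcal/mol or less counts as about the same. The calculation gives this step a barrier of 41.0 kcal/mol in the gas phase. Keep C5 in view: it gives up its bond to C6 and ends between two oxygens. Acetonitrile lowers the barrier by 1.4 kcal/mol in the conductor-like model and lowers it by 1.0 kcal/mol in SMD. C9 is the methylene carbon that parts from O4 and ends as a diene terminus. Toluene lowers the barrier by 0.7 kcal/mol in the conductor-like model and lowers it by 0.3 kcal/mol in SMD: the second counts as about the same as in the gas phase. In the conductor-like model the barrier comes out 0.7 kcal/mol lower in acetonitrile than in toluene. The pyridine ring stands on C3 at both ends of the step. The charges are IAO charges. The labelled atoms are the ring atoms C1, C3, C5, C6, C9 and O4 of the reactant as drawn: C6-C5 and C9-O4 break, C6-C1, C3-C9 and O4-C5 each rise to a double bond, and C1-C3 drops to a single bond. Signs aside, the labelled atoms bear about as much charge at the transition state as at the reactant end of the path. Of every 100 steps computed alike whose labelled atoms bear about as much charge, signs aside, at the transition state, acetonitrile in the conductor-like model lowers the barrier in 51, leaves it about the same in 33 and raises it in 16: this step is one of the 51 with the lower barrier; in SMD acetonitrile lowers this step's barrier.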